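In the nitrone `COC(=O)C[N+:5](=[CH2:3])[O-:8]`, N5 bears three groups: the methylene carbon C3, joined to it by a double bond; the oxygen O8, which carries a formal negative charge against the formal positive charge on N5; and a methylene group linked to the carbonyl carbon of a methyl ester. In the alkene `N#CC[CH:6]=[CH2:9]`, C9 is a terminal methylene carbon, and C6 bears one hydrogen and a cyanomethyl group. The product is `COC(=O)C[N:5]1[CH2:3][CH2:9][C@@H:6](CC#N)[O:8]1`. As drawn, from left to right, this step is a 1,3-dipolar cycloaddition of a nitrone to an alkene. On the product side, C3-C9 is a new bond, and O8-C6 is a second new bond. C3-N5 drops to a single bond, and C9-C6 drops to a single bond. N5 and O8 carry no formal charge in the product. The product ring has five members: one nitrogen, one oxygen and three carbons, with the nitrogen and the oxygen adjacent. C3 and C9 are neighbouring methylene groups of that ring, between N5 and C6. C6 is a stereocentre bearing O8, C9, hydrogen and the cyanomethyl group, and it is drawn with one configuration. A reaction energy is the difference between the separate, relaxed molecules of the two sides; electronic energies in the gas phase are used throughout; both levels are run on one set of geometries, from B3LYP-D3(BJ)/def2-SVP. This step's reaction energy is -30.9 kcal/mol at B3LYP/def2-SVP and -38.7 kcal/mol at B3LYP-D3(BJ)/def2-SVP: a shift of -7.8 kcal/mol. Within the class, over 482 counted steps, the median shift is -7.4 kcal/mol and eight of ten fall between -9.0 kcal/mol and -6.1 kcal/mol; this step is among those counted and lies inside that span. Given a further step of the class, the estimate of the reaction energy at B3LYP-D3(BJ)/def2-SVP is the value at B3LYP/def2-SVP less 7.4 kcal/mol, allowing 1.6 kcal/mol (how far that span reaches from its median); the margin is on the shift between the two levels alone, not on how accurate either level is. Worked on this step, -30.9 kcal/mol less 7.4 kcal/mol makes -38.3 kcal/mol; at B3LYP-D3(BJ)/def2-SVP the calculation gives -38.7 kcal/mol, 0.4 kcal/mol away, inside the margin.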